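Which bonds change when this nitrone meets this alkene, and what sits at the reacting atoms?

Let us begin with the drawing: `C=CC[N+:6](=[CH2:3])[O-:4].CC(=O)N[CH:8]=[CH2:5]>>C=CC[N:6]1[CH2:3][CH2:5][C@H:8](NC(C)=O)[O:4]1`.

The step drawn here, read from left to right, is a 1,3-dipolar cycloaddition of a nitrone to an alkene.

In the nitrone `C=CC[N+:6](=[CH2:3])[O-:4]`, N6 carries the positive charge and an allyl group. It is joined to O4, which carries the negative charge, and by a double bond to the methylene carbon C3. In the alkene `[CH2:5]=[CH:8]NC(C)=O`, one end is the methylene carbon C5. The other end, C8, has one hydrogen and the acetamido group, attached through its nitrogen.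

Two bonds form: C3-C5 joins the two methylene carbons, and O4-C8 joins the nitrone oxygen to the carbon that bears the acetamido group. C3-N6 drops to a single bond, and C5-C8 drops to a single bond. The product `C=CC[N:6]1[CH2:3][CH2:5][C@H:8](NC(C)=O)[O:4]1` has a ring of five atoms, running N6, C3, C5, C8, O4, and it carries no formal charges. C8 is a stereocentre there, drawn as one configuration. The saddle point is endo, with acetamido as the reference group, and its reacting atoms form a ring of five atoms.

Every structure stays as optimised in the gas phase; a solvent model changes the energy alone; every barrier here is an electronic energy at B3LYP-D3(BJ)/def2-SVP; a barrier is counted from the separated molecules.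

This step's barrier is 4.8 kcal/mol in the gas phase and 9.3 kcal/mol in a conductor-like polarizable continuum model of acetonitrile, a shift of +4.5 kcal/mol with the change of medium.

Across the 489 steps counted in this class, eight of ten shifts lie from +1.6 kcal/mol to +4.4 kcal/mol, around a median of +3.0 kcal/mol; this step is one of the counted; it lies above that span.

When a further step of the class is taken up, the barrier in the conductor-like model of acetonitrile is estimated as the one in the gas phase plus 3.0 kcal/mol; the margin on that is 1.4 kcal/mol, the farthest that the span runs from its median; the margin speaks of the shift alone and leaves open whether the continuum model is right.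

On the present step 4.8 kcal/mol plus 3.0 kcal/mol comes out at 7.8 kcal/mol; the calculation in the conductor-like model of acetonitrile gives 9.3 kcal/mol, a distance of 1.5 kcal/mol, outside the margin; the barrier in the gas phase, left as it is, lies 4.5 kcal/mol from the value computed in the conductor-like model of acetonitrile. With the geometries unchanged, a better level, ωB97M-V/def2-TZVP, gives this step a gas-phase barrier of 11.9 kcal/mol.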